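What has to happen for the butenyl group of `C=C(N)O/C(C)=C/C` to leave oxygen and appear on carbon in `C/C=C(\C)CC(N)=O`, and what does that cost?

The labelled reaction is `C/C=[C:9](\C)[O:3][C:4](N)=[CH2:1]>>C/C=[C:9](\C)[CH2:1][C:4](N)=[O:3]`. In the reactant, C9 is bonded to O3, O3 to C4, and C4 holds a double bond to the methylene carbon C1. C4 also bears an amino group. C9 carries a methyl group and is itself part of a carbon-carbon double bond that is drawn the same on both sides. In the product, C9 is bonded to C1. So C9-O3 breaks and C9-C1 forms. Within the three-atom unit that stays intact, C4-O3 rises to a double bond and C4-C1 drops to a single bond. C9, O3, C4 and C1 are the four reacting atoms, and at the saddle point they form a ring of four.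

The sceptic's next question concerns distances. How close is C9 to each of its two partners in that ring? The calculation gives C9-C1 at 2.18 Å and C9-O3 at 1.84 Å at the transition state.

A distance alone says nothing about how much bonding remains. That needs a definition: by bond order is meant the Wiberg bond order in the IAO basis, by charge the IAO charge, at B3LYP-D3(BJ)/def2-SVP on the data set's geometries. On how far each bond has come, the calculation finds that C9-C1 has made 41% of its change in bond order at the transition state, and C9-O3 has made 52% of its change in bond order. What of the unit that holds O3 and C1 in place? The calculation gives C4-O3 with a bond order of 1.34 and C4-C1 with a bond order of 1.21.

Does the migrating carbon bear charge while it is held between two atoms? The calculation puts 0.21 e on C9, with -0.44 e on O3 and -0.52 e on C1.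

Which side does the saddle point look like? By the calculation, the transition state is central.

Only now the heights, and a word on what is being counted: energies are given in electronic energy at B3LYP-D3/TZVP in the gas phase, unless something else is named, and a barrier is counted from the reactant as the data set optimised it on its own. The energies are the RGD1 data set's own, at B3LYP-D3/TZVP; the set assigned the saddle point to this reaction with a trained classifier and reports no path followed from it at a DFT level; bond orders and charges are ours, at B3LYP-D3(BJ)/def2-SVP on the data set's geometries. How high is the climb? The calculation gives a 58.7 kcal/mol barrier in electronic energy at B3LYP-D3/TZVP in the gas phase (above the reactant as the data set optimised it on its own). How do the enol ether side and the amide side compare? The calculation gives a reaction energy of -32.5 kcal/mol in electronic energy at B3LYP-D3/TZVP in the gas phase (between the molecules of the two sides, each as the data set optimised it on its own). And the way back? For it the calculation gives a reverse barrier of 91.2 kcal/mol in electronic energy at B3LYP-D3/TZVP in the gas phase (above the product as the data set optimised it on its own).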